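Let us put the two reactants side by side on the board. The hydroxy member is `O=[CH:1][N:5]1C[CH:9](O)C1`, the hydrogen member is `O=[CH:1][N:5]1C[CH2:9]C1`. Each is a four-membered ring with one nitrogen in it. N5 carries the formyl carbon C1, and C9 is the ring carbon opposite N5, with a methylene group on either side between them. The reacting hydrogen H9 is bonded to C9 in the reactant and to N5 in the product. We write the change out for the hydroxy member: `O=[CH:1][N:5]1C[CH:9](O)C1>>O=[CH:1][NH+:5]1C[C-:9](O)C1`. C9-H9 breaks and N5-H9 forms. As drawn, the product has a formal negative charge on C9 and a formal positive charge on N5. The one thing we vary sits directly on C9, an atom that gives up a bond: a hydroxy group in one member, a hydrogen in the other.

What would one say from the drawings alone? The forecaster reasoned that the barrier would depend on how well the negative charge growing on C9 is accommodated. It argued that the oxygen on C9 should pull electron density away through the carbon-oxygen bond and should stabilise a transition state that carries this charge. The forecaster thought that the hydroxy hydrogen could also turn toward the new lone pair on C9 or toward the formyl oxygen and would add some stabilisation. Against this it expected repulsion between the oxygen lone pairs and the new lone pair on C9, which should cancel part of the gain. The forecaster expected the hydroxy member to react more easily.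

Before any energy goes on the board, our convention: unless something else is named, an energy here is an electronic energy at ωB97X-D3/def2-TZVP in the gas phase, and a barrier is counted from the reactant as the data set optimised it. The energies at ωB97X-D3/def2-TZVP are those of the data set of Grambow, Pattanaik and Green; the set checked for each saddle point that the motion of the imaginary mode fits the bonds that change and reports no path followed down from any of them; bond orders, charges and any energy named at B3LYP-D3(BJ)/def2-SVP are ours, on the data set's geometries. On which member has which barrier: the blind forecast that the hydroxy member would have the lower barrier holds: the barrier in electronic energy at ωB97X-D3/def2-TZVP in the gas phase (above the reactant as the data set optimised it) for the hydroxy member, 92.7 kcal/mol, is lower than that for the hydrogen member, 96.7 kcal/mol. The blind forecast of 4.0 kcal/mol for the gap by which the hydroxy member would lie below the other, both barriers taken in electronic energy at ωB97X-D3/def2-TZVP in the gas phase (above the reactant as the data set optimised it), came out exactly right, which counts as a hit. Stated once as the difference between the two members, the barrier in electronic energy at ωB97X-D3/def2-TZVP in the gas phase (above the reactant as the data set optimised it) of the hydroxy member lies 4.0 kcal/mol below that of the hydrogen member.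

Now we look at each saddle point, and for that we need one definition: by bond order is meant the Wiberg bond order in the IAO basis, by charge the IAO charge, at B3LYP-D3(BJ)/def2-SVP on the data set's geometries. We ask about the position of the saddle point between the two sides, and the transition state is late in both members. For the two bonds to H9 and the atoms around them, the two members are about the same in the share of its change in bond order that N5-H9 has made, the share of its change in bond order that C9-H9 has made, the charge on H9 and the charge on N5, all at the transition state. The varied group stands on C9. That is the atom to ask about next, and there the charge on C9 at the transition state of the hydroxy member, -0.14 e, is more positive than that at the transition state of the hydrogen member, -0.46 e. What remains is the product side of each step, where the reaction energy in electronic energy at ωB97X-D3/def2-TZVP in the gas phase (between the two sides as the data set optimised them) for the hydrogen member, 92.4 kcal/mol, is higher than that for the hydroxy member, 88.2 kcal/mol.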